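How high is the barrier in this amide? I turn to the drawing. `O=C(OCc1ccccc1)[CH2:3][C@@H:2]1CC[CH2:6][N:7]1[C:4]([c:1]1cc2ccccc2cn1)=[O:5]` I start at N7. It sits in a pyrrolidine ring and is bonded to C2, C6 and C4. N7 carries no hydrogen. C4 carries O5 and C1, and C1 belongs to an isoquinoline. C2 is a stereocentre in the ring, and it carries C3. C3 is a methylene that leads to a benzyl ester, a long arm with a phenyl ring at its far end. C6 is a plain ring methylene. No bond forms or breaks, and the start and the end are drawn alike.

The motion is a rotation around the carbon-nitrogen bond in a tertiary amide. I still need a source for the numbers. The origin of both geometries and energies is OrbMol v2 (a neural network potential). The drawing leaves me several questions. Where do C2 and C6 go? What happens to the bonds at C4? Does N7 keep its shape on the way? Do the isoquinoline and the ester arm stay still?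

I take the ring atoms first. C2 and C6 trade places: C2 is on the side of O5 at the outset, C6 at the finish. The torsion O5-C4-N7-C6 is about 175° at the outset, 65° at the top and about 0° at the finish. At the top the dihedral angle O5-C4-N7-C2 comes to -60°; it is about 0° at the outset and about -165° at the finish. At the top C2 and C6 straddle the carbonyl plane and lean toward O5.

Now I read the bonds at C4. C4-N7 comes to 1.43 Å at the top, against 1.36 Å at the outset and 1.36 Å at the finish. C4-O5 is 1.20 Å at the top, against 1.22 Å at the outset and 1.22 Å at the finish. C4-C1 runs from 1.51 Å through 1.50 Å at the top to 1.51 Å.

Then I check N7. The angle sum at N7 goes from 360° at the outset to about 335° at the top and to 359° at the finish.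

Now the neighbours. The group joined through C3-C2 turns as well. A turn about C4-C1 comes with the motion.

I also note what the energies stand for. OrbMol v2 approximates ωB97M-V/def2-TZVPD. I have the shape at all three points, and I can turn to the barrier.

Gas-phase electronic energy is meant, measured from the first minimum, except where stated. The path passes through a saddle point 17.0 kcal/mol above the start in electronic energy, and I write down 16.5 kcal/mol as the free energy of activation at 298 K and one atmosphere (low modes treated after Grimme). One starting conformer underlies the barrier.

How do the two ends compare? End minus start comes to 0.2 kcal/mol in electronic energy, and the two count as level. In free energy at 298 K the end lies at -0.5 kcal/mol against the start.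

I have followed a single route over the top. Just one of the two ways over the top was followed.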